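`C[N:8]1[C:3](=[O:7])[C:1](=O)[C:6](Cl)=[C:2]1c1cccc(C(F)(F)F)c1`

The ring has five atoms: N8, C3, C1, C6 and C2. N8 carries a methyl group and is bonded to C3, which carries the carbonyl oxygen O7. C1, bonded to C3, carries a carbonyl oxygen of its own. C6 carries chlorine, and C2 carries a benzene ring with a trifluoromethyl group.

The reaction as drawn is `C[N:8]1[C:3](=[O:7])[C:1](=O)[C:6](Cl)=[C:2]1c1cccc(C(F)(F)F)c1>>C/[N:8]=[C:2](\c1cccc(C(F)(F)F)c1)[C:6](Cl)=[C:1]=O.[C-:3]#[O+:7]`. As drawn, from left to right, this step is a loss of carbon monoxide from a pyrrole-2,3-dione to an imidoylketene. Reading the two sides, N8-C3 breaks and C3-C1 breaks, and C3 leaves with O7 as carbon monoxide. In the open-chain product N8-C2 rises to a double bond, C6-C2 drops to a single bond, and C1-C6 rises to a double bond; in the carbon monoxide C3-O7 rises to a triple bond.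

How high is the climb to the saddle point? How does that height shift with the kind of energy? Where does the count begin?

Barriers are counted from the reactant at its lowest located minimum; unless something else is named they are given in electronic energy, in the gas phase, at ωB97M-V/def2-TZVP//B3LYP-D3(BJ)/def2-SVP. For the bare electronic energy, the calculation finds a barrier in electronic energy above the reactant at its lowest located minimum at ωB97M-V/def2-TZVP//B3LYP-D3(BJ)/def2-SVP in the gas phase that comes to 47.2 kcal/mol. With zero-point energy included, the saddle point has a barrier in electronic energy with zero-point energy above the reactant at its lowest located minimum at ωB97M-V/def2-TZVP//B3LYP-D3(BJ)/def2-SVP in the gas phase that comes to 43.6 kcal/mol. Enthalpy gives a barrier in enthalpy above the reactant at its lowest located minimum at ωB97M-V/def2-TZVP//B3LYP-D3(BJ)/def2-SVP in the gas phase that comes to 44.4 kcal/mol. Free energy with harmonic modes comes out as a barrier in free energy (harmonic, 1 atm) above the reactant at its lowest located minimum at ωB97M-V/def2-TZVP//B3LYP-D3(BJ)/def2-SVP in the gas phase that comes to 42.1 kcal/mol. With the low modes handled apart, the saddle point has a barrier in free energy (low modes after Grimme, 1 atm) above the reactant at its lowest located minimum at ωB97M-V/def2-TZVP//B3LYP-D3(BJ)/def2-SVP in the gas phase that comes to 42.6 kcal/mol.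

The standard state of a free energy for a dissolved species is the fixed concentration at which that species is taken to be present when the number is quoted. On that footing, the harmonic treatment has a barrier in free energy (harmonic, 1 M) above the reactant at its lowest located minimum at ωB97M-V/def2-TZVP//B3LYP-D3(BJ)/def2-SVP in the gas phase that comes to 42.1 kcal/mol. The low-mode treatment on the same footing has a barrier in free energy (low modes after Grimme, 1 M) above the reactant at its lowest located minimum at ωB97M-V/def2-TZVP//B3LYP-D3(BJ)/def2-SVP in the gas phase that comes to 42.6 kcal/mol.

One molecule goes in, so the count so far starts from that molecule alone. The path has a starting point of its own, and from there the calculation counts a barrier in electronic energy above the minimum at the reactant end of the path at ωB97M-V/def2-TZVP//B3LYP-D3(BJ)/def2-SVP in the gas phase that comes to 47.1 kcal/mol.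

Where does the step lead? The step has a reaction energy in electronic energy between the minima at the two ends of the path at B3LYP-D3(BJ)/def2-SVP in the gas phase that comes to 42.4 kcal/mol. It shows a reaction energy in electronic energy between the minima at the two ends of the path at ωB97M-V/def2-TZVP//B3LYP-D3(BJ)/def2-SVP in the gas phase that comes to 33.5 kcal/mol.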